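What bonds change in the reaction `Fc1cccc([C:5]#[N+:9][O-:6])c1.C[C:4]1=[CH:3]C1>>C[C@@:4]12C[C@@H:3]1[C:5](c1cccc(F)c1)=[N:9][O:6]2`, and how high is its barrier?

The bonds change in a ring of five atoms at the saddle point: C5, N9 and O6 from one partner, C3 and C4 from the other. The partner `[O-:6][N+:9]#[C:5]c1cccc(F)c1` is a nitrile oxide, a three-atom chain in which C5 is triply bonded to N9, N9 bears the formal positive charge and O6 the formal negative charge. C5 also carries a benzene ring with a fluorine atom meta to it. The partner `C[C:4]1=[CH:3]C1` is a cyclopropene, a three-membered carbon ring with a double bond between C3 and C4. C4 carries a methyl group, C3 carries one hydrogen atom, and the third ring atom is a methylene carbon.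

The two ends of the chain are C5 and O6, and the double bond offers C3 and C4, so each end of the chain meets one carbon of the ring. The two ring carbons differ, so two pairings exist, and the product as drawn has the one that joins C5 to C3 and O6 to C4. Two bonds therefore form, C5-C3 and O6-C4. C3-C4 drops to a single bond, and the three-membered ring stays closed. C5-N9 drops to a double bond, and N9 and O6 lose their formal charges. The product `C[C@@:4]12C[C@@H:3]1[C:5](c1cccc(F)c1)=[N:9][O:6]2` is an isoxazoline sharing the C3-C4 edge with the three-membered ring. The methyl group stays on C4, now also bonded to O6, and the fluorinated benzene ring stays on C5.

The remaining question is the height of the barrier at this saddle point. Each number in a solvent rests on single points at the gas-phase geometries, in electronic energy at B3LYP-D3(BJ)/def2-SVP, and is set against the gas phase; the barrier is counted from the complex of the two partners; up to 0.5 kcal/mol counts as about the same. The calculation finds a barrier of 11.8 kcal/mol in the gas phase for this step. Acetonitrile raises the barrier by 0.6 kcal/mol in the conductor-like model and raises it by 0.8 kcal/mol in SMD. Toluene raises the barrier by 0.3 kcal/mol in the conductor-like model and raises it by 0.7 kcal/mol in SMD: the first counts as about the same as in the gas phase. Acetonitrile and toluene leave the barrier about where the other does, 0.3 kcal/mol apart, both in the conductor-like model. The charges are IAO charges. The labelled atoms are, as drawn, C5, N9 and O6 of the chain and C3 and C4 of the three-membered ring; at them C5-C3 and O6-C4 form, C5-N9 drops to a double bond and C3-C4 drops to a single bond. At the transition state the labelled atoms bear about as much charge, signs aside, as at the reactant end of the path. In every 100 steps computed alike whose labelled atoms bear about as much charge, signs aside, at the transition state, acetonitrile in the conductor-like model lowers the barrier in 51, raises it in 16 and leaves it about the same in 33: this step belongs to the 16 with the higher barrier; in SMD acetonitrile raises this step's barrier.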